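The bonds to be made and broken are read from the labelled reaction `C[C:1](C)=[CH2:4].C=[C:9](C)[CH:8]=O>>C=[C:9](C)[CH2:4][C:1](C)(C)[CH:8]=O`. Its class: steps of two public data sets, computed anew, in which bonds between the same elements form, break and change their order in the same pattern. Two carbon-carbon bonds form, C9-C4 and C8-C1, and one breaks, C9-C8, while C1-C4 drops to a single bond. One reactant is isobutene, `C[C:1](C)=[CH2:4]`. Its double bond joins C1, which bears two methyl groups, to C4, a terminal methylene carbon with two hydrogens. The other reactant is methacrolein, `C=[C:9](C)[CH:8]=O`, an unsaturated aldehyde. In it C9 is an alkene carbon with three substituents in all: a methyl group, a double bond to a terminal methylene carbon, and a single bond to C8. C8 is the aldehyde carbon, with one hydrogen and a double bond to oxygen. All four reacting atoms are carbon, and at the saddle point C1, C4, C9 and C8 form a ring of four atoms, linked in that sequence. As drawn, no hydrogen changes its carbon, and no atom on either side bears a formal charge. The carbon-oxygen double bond and the methylene double bond at C9 stand in the drawn product as they stand in the reactant. In the product, `C=[C:9](C)[CH2:4][C:1](C)(C)[CH:8]=O`, the aldehyde group sits on C1, which is now a quaternary carbon bearing two methyl groups, C4 and C8. C4 is a methylene group linking C1 to C9, and C9 bears C4 in the place that C8 held. On geometries from B3LYP-D3(BJ)/def2-SVP throughout: electronic energies in the gas phase, with barriers from the separated molecules. This step's barrier is 72.6 kcal/mol at B3LYP/def2-SVP and 65.1 kcal/mol at B3LYP-D3(BJ)/def2-SVP: it moves by -7.5 kcal/mol. For that change the class's median is -7.1 kcal/mol over 189 steps computed alike; eight of ten lie between -8.6 kcal/mol and -5.6 kcal/mol; this step lies inside that span. For a next step of this class computed alike: add the class's median to the barrier at B3LYP/def2-SVP and allow for 1.5 kcal/mol: in eight of ten or more of these steps the sum lay that near the barrier at B3LYP-D3(BJ)/def2-SVP. For this step the sum is 65.5 kcal/mol and the barrier at B3LYP-D3(BJ)/def2-SVP 65.1 kcal/mol: 0.4 kcal/mol apart, within the allowance; without the median added the miss is 7.5 kcal/mol; this step is one of the 189 steps counted.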